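Both reactions join the same ketone, `CC(=O)CC(F)F`, to a ketene that bears an acyl group, and the two ketenes are `O=C=CC(=O)Cl` and `O=C=CC(=O)C(F)(F)F`. As drawn, the chloro member runs `Cl[C:2]([CH:10]=[C:9]=[O:1])=[O:8].C[C:7](CC(F)F)=[O:3]>>C[C@:7]1(CC(F)F)[O:8][C:2](Cl)=[CH:10][C:9](=[O:1])[O:3]1`, and the trifluoromethyl member runs `FC(F)(F)[C:2]([CH:10]=[C:9]=[O:1])=[O:8].C[C:7](CC(F)F)=[O:3]>>C[C@:7]1(CC(F)F)[O:8][C:2](C(F)(F)F)=[CH:10][C:9](=[O:1])[O:3]1`. In each ketene C9 is the ketene carbon, double-bonded to O1 and to C10; C10 is joined to C2, and C2 carries O8 and the varied group. In the ketone, C7 carries a methyl group, a difluoroethyl group and O3. The new bonds are O8-C7 and C9-O3, and C2-C10 rises to a double bond, while C2-O8, C9-C10 and C7-O3 drop from double to single bonds. The product drawn as `C[C@@:7]1(CC(F)F)[O:3][C:9](=[O:1])[CH:10]=[C:2](Cl)[O:8]1` holds a six-membered ring, and `C[C@@:7]1(CC(F)F)[O:3][C:9](=[O:1])[CH:10]=[C:2](C(F)(F)F)[O:8]1` holds one as well. The one change, chlorine against trifluoromethyl, stands on C2: on neither atom of a forming bond, but next to O8 and, through C10, one atom removed from C9.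

The forecaster reasoned that O3 would add to C9 well before O8 closed on C7. It reasoned that the barrier would depend chiefly on how electrophilic C9 would be. The trifluoromethyl group should pull electron density through the chain and make C9 more electrophilic. The forecaster thought that chlorine would withdraw electrons too, but that its lone pairs would donate back and blunt the effect. The forecaster judged that the size of the trifluoromethyl group should count for little since O8-C7 would form late. The forecaster concluded that the trifluoromethyl member would have the lower barrier. It reasoned that the gap would stay limited since both groups would withdraw electrons.

Barriers are counted from the separated molecules; unless something else is named they are given in electronic energy, in the gas phase, at ωB97M-V/def2-TZVP//B3LYP-D3(BJ)/def2-SVP. As to the two barriers, the blind forecast that the trifluoromethyl member would have the lower barrier holds: the barrier in electronic energy above the separated molecules at ωB97M-V/def2-TZVP//B3LYP-D3(BJ)/def2-SVP in the gas phase for the trifluoromethyl member, 1.3 kcal/mol, is lower than that for the chloro member, 4.0 kcal/mol. In the calculation, the barrier in electronic energy above the separated molecules at ωB97M-V/def2-TZVP//B3LYP-D3(BJ)/def2-SVP in the gas phase of the trifluoromethyl member lies 2.7 kcal/mol below that of the chloro member. The blind forecast of 1.5 kcal/mol for the gap by which the trifluoromethyl member would lie below the other, both barriers taken in electronic energy above the separated molecules at ωB97M-V/def2-TZVP//B3LYP-D3(BJ)/def2-SVP in the gas phase, came out 1.2 kcal/mol too small, which counts as a hit. At the level of the geometries, the barrier in electronic energy above the separated molecules at B3LYP-D3(BJ)/def2-SVP in the gas phase for the trifluoromethyl member, -5.8 kcal/mol, is lower than that for the chloro member, -0.6 kcal/mol.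

Now the transition states of the two members. Charges are IAO charges and bond orders are Wiberg bond orders in the IAO basis, at B3LYP-D3(BJ)/def2-SVP. O8 is bonded to C2, the atom with the changed group. The bond to ask about next is O8-C7. The share of its change in bond order that O8-C7 has made at the transition state of the trifluoromethyl member, 9%, is smaller than that at the transition state of the chloro member, 17%. The other forming bond is C9-O3. The share of its change in bond order that C9-O3 has made at the transition state of the trifluoromethyl member, 29%, is smaller than that at the transition state of the chloro member, 46%. Within each member, C9-O3 is further along than O8-C7 at the transition state of the chloro member, and at the transition state of the trifluoromethyl member, O8-C7 is less advanced than C9-O3. At O3, the charge on O3 at the transition state of the trifluoromethyl member, -0.37 e, is more negative than that at the transition state of the chloro member, -0.33 e. For the remaining reacting atoms, the two members are about the same in the charge on O8, the charge on C9 and the charge on C7, all at the transition state. On the position along the path, the transition state is early in both members. The step ends at the products, and the reaction energy in electronic energy between the separate, relaxed molecules of the two sides at ωB97M-V/def2-TZVP//B3LYP-D3(BJ)/def2-SVP in the gas phase for the trifluoromethyl member, -28.2 kcal/mol, is lower than that for the chloro member, -19.0 kcal/mol.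

Does the progress of C9-O3 go along with the barrier here?

In this pair the lower barrier in electronic energy above the separated molecules at ωB97M-V/def2-TZVP//B3LYP-D3(BJ)/def2-SVP in the gas phase goes with the smaller share of its change in bond order that C9-O3 has made at the transition state.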